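The bonds to be made and those to give up order are read from the labels of `CC(=O)[CH:7]=[N+:2]=[N-:1].C[C:5](C)=[N:8]C(F)(F)F>>CC(=O)[C@@H:7]1[N:2]=[N:1][N:8](C(F)(F)F)[C:5]1(C)C`. The step drawn here, read from left to right, is a 1,3-dipolar cycloaddition of a diazo compound to an imine.

The diazo compound is a chain of three reacting atoms: C7 carries an acetyl group and one hydrogen, a double bond joins C7 to N2, and another double bond joins N2 to the terminal N1. As drawn, N2 bears the formal positive charge and N1 the formal negative charge. The acetyl group is attached to C7 through its carbonyl carbon, and its carbonyl group is drawn the same way in the product. The imine offers two reacting atoms: C5 carries two methyl groups, a double bond joins C5 to N8, and N8 carries a trifluoromethyl group. Neither C5 nor N8 bears a hydrogen, and the imine has no formal charge.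

Two bonds form, both between the two molecules: C7-C5 joins the diazo carbon to the imine carbon, and N1-N8 joins the terminal nitrogen of the diazo chain to the imine nitrogen. C7-N2 drops to a single bond, and C5-N8 drops to a single bond. N2-N1 is drawn as a double bond on both sides of the arrow. No bond is drawn as broken, and no atom leaves either molecule. In the calculation, the reacting atoms at the saddle point form a ring of five atoms, and the acetyl carbonyl group is s-trans to the C7-N2 double bond.

The product is a five-membered ring of C7, N2, N1, N8 and C5, with three nitrogens in a row and no formal charge. C7, now a stereocentre, bears the acetyl group and its hydrogen; C5 bears the two methyl groups; N8 bears the trifluoromethyl group.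

Both barriers count from the separated molecules, at B3LYP-D3(BJ)/def2-SVP in the gas phase, with geometries and harmonic frequencies of that level; in this class two molecules meet at the saddle point. The energy that vibrations keep at absolute zero, the zero-point energy, differs between starting point and saddle point: that difference is added. In electronic energy 17.8 kcal/mol, with zero-point energy 19.3 kcal/mol: this reaction's correction comes to +1.5 kcal/mol. 54 reactions of the class are counted: their median correction is +1.7 kcal/mol, and four of five run from +1.2 kcal/mol to +2.1 kcal/mol. A margin of 0.5 kcal/mol around the electronic barrier plus 1.7 kcal/mol took in at least four in five of these reactions: keep it for a further reaction. Here: 19.5 kcal/mol by the sum, 19.3 kcal/mol by the calculation: 0.2 kcal/mol apart, inside the margin.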